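`Br/[C:8](=[CH:2]/[CH:9]=[CH2:1])[CH:3]=[CH2:5]`

The six-carbon chain on the left carries one bromine atom, on C8, and hydrogen everywhere else: `Br/[C:8](=[CH:2]/[CH:9]=[CH2:1])[CH:3]=[CH2:5]>>Br[C:8]1=[CH:3][CH2:5][CH2:1][CH:9]=[CH:2]1`. The step drawn here, read from left to right, is a 6 pi electrocyclic ring closure.

Where along the chain does the bromine stand? The reactant `[CH2:1]=[CH:9]/[CH:2]=[C:8](/Br)[CH:3]=[CH2:5]` is a bromo-substituted hexatriene. Read from one end, its carbons run C5, C3, C8, C2, C9, C1. The double bonds are C5-C3, C8-C2 and C9-C1, and the single bonds between them are C3-C8 and C2-C9. C8 is therefore an inner carbon of the chain. It bears bromine and no hydrogen, and C3 and C5 make up a vinyl group on it. Its other neighbour, C2, bears one hydrogen and is bonded to C9.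

How is the double bond at C8 drawn? Across C8-C2, the drawing places C3 and C9 on the same side, with bromine on the side opposite C9.

Which atoms meet? The two ends of the chain, C1 and C5, meet. Each is a methylene end with two hydrogens and no other group, and the bromine sits on neither of them.

Which bonds change? C1-C5 forms, and it is the one new bond between atoms; no bond breaks. C3-C5 drops to a single bond, C2-C8 drops to a single bond, and C1-C9 drops to a single bond. C8-C3 rises to a double bond, and C9-C2 rises to a double bond.

What is new in the product? The molecule `Br[C:8]1=[CH:3][CH2:5][CH2:1][CH:9]=[CH:2]1` is a bromocyclohexadiene, with a six-membered ring of carbon atoms. C1 and C5 are now neighbouring methylene groups of that ring, and C8 bears the bromine on a ring double bond to C3.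

Both barriers count from the reactant at its lowest located minimum, at B3LYP-D3(BJ)/def2-SVP, with geometries and harmonic frequencies of that level, as an ideal gas at 298.15 K and 1 atm; in this class one molecule passes through the saddle point. The Gibbs free energy of activation is the electronic barrier plus the changes in zero-point energy and thermal enthalpy, plus the entropy term, which is minus the temperature times the change in entropy. 27.7 kcal/mol in electronic energy, 28.3 kcal/mol in free energy: a correction of +0.6 kcal/mol. By itself the entropy term is +1.5 kcal/mol: on one molecule's way to the saddle point, translation and nearly all rotation stay as they were. In the 173 reactions counted for this class the median correction is +0.8 kcal/mol, four in five from 0.0 kcal/mol to +1.3 kcal/mol; here it lies inside that range. For a further reaction of the class: its electronic barrier plus 0.8 kcal/mol, margin 0.8 kcal/mol: enough in at least four of five counted reactions. This reaction's own sum, 28.5 kcal/mol, misses the computed 28.3 kcal/mol by 0.2 kcal/mol: inside the margin.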